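I look at the drawing first: `C(N[C@H]1CCc2[n:7][c:9](sc2C1)[NH:5][C:8](=[O:4])[C:6](=[O:1])[O:2]CC)(c1[nH]c(c(Cl)c1)Cl)=O` I begin at the ethyl end. The ethyl group sits on O2, and O2 sits on C6, an ester carbon that carries O1. C6 is bonded to C8, and C8 carries O4. The carbonyls of C6 and C8 stand in a row. C8 is bonded to N5, and here I reach the moving part. No bond forms or breaks: this is a turn about the bond from carbon to nitrogen of an N-aryl amide. Besides C8, N5 holds H5 and C9. C9 belongs to a five-membered thiazole ring, where sulfur and N7 are its neighbours. That ring shares an edge with a six-membered carbon ring. The carbon ring carries, at its stereocentre, an amide that leads to a pyrrole with chlorine on it. The neural network potential OrbMol v2 provided energies and coordinates. The drawing gives me the bonds and leaves the motion open. Which neighbour of N5 ends up on the side of O4? How far does C8-N5 stretch on the way? Does N5 stay planar? What happens to the distance from H5 to O1? Does C8-C6 respond? Do the ester group and the thiazole ring stay put, or do they turn too?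

I go through the shape in order. In the form it leaves C9 stands on the side of O4, and in the form it reaches H5 does. At the saddle point C9 and H5 straddle the carbonyl plane and lean toward O4. The torsion angle O4-C8-N5-H5 reads 67° in the transition structure, against about 180° in the form it leaves and about 10° in the form it reaches. C8-N5 is 1.44 Å at the transition state, against 1.35 Å in the form it leaves and 1.37 Å in the form it reaches. The total of the bond angles around N5 reads about 345° in the transition state, against 360° in the form it leaves and 360° in the form it reaches. At the transition state the distance H5···O1 measures 3.3 Å; it is 2.2 Å in the form it leaves and 4.0 Å in the form it reaches. I move outward from the axis now. C8-C6 goes from 1.54 Å in the form it leaves to 1.53 Å at the saddle point and to 1.53 Å in the form it reaches. The twist about C6-C8 (zero when flat) reads about 45° in the transition structure, against about 5° in the form it leaves and about 75° in the form it reaches. The group joined through C6-C8 turns as well. On the other flank of N5 I find the thiazole ring at work. In the form it leaves the tilt about N5-C9, counted from flat, is about 0°, at the saddle point about 30°, in the form it reaches about 35°.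

That leaves the energies. The scale is gas-phase electronic energy, from the starting minimum, unless noted. The climb passes a saddle point 23.8 kcal/mol above the start in electronic energy, and I pair it with a free energy barrier of 21.9 kcal/mol at 298 K and one atmosphere (low modes treated after Grimme). A single starting conformer lies behind the barrier. Counted from the start, the final form is 9.0 kcal/mol higher in electronic energy. I also note 14.8 kcal/mol in electronic energy for the reverse step. The free energy of the step at 298 K comes to 8.1 kcal/mol. OrbMol v2 stands in for ωB97M-V in def2-TZVPD. This walk follows the route I have numbers for. Just one of the two paths over the top was computed.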